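Reading the drawing `C1COC([CH:6]=[O+:8][BH3-:4])O1>>C1COC([CH2:6][O:8][BH2:4])O1` from the left, C6 carries one hydrogen of its own, a double bond to O8 and a single bond to a ring carbon. That ring has five members, three carbons and two oxygens. The carbon joined to C6 stands between the two ring oxygens, and the other two ring carbons are methylene groups bonded to each other. O8 is bonded to C6 on one side and to the boron atom, B4, on the other. B4 carries three hydrogens, and the one named H4 is the hydrogen to watch. Formal charges are drawn on this pair of atoms: plus on O8 and minus on B4, with the molecule neutral overall.

As drawn, from left to right, this step is a hydride shift from boron to carbon in the Lewis adduct of a borane and a carbonyl compound.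

B4 and C6 are bonded to each other in neither structure. O8 stands between them, which places the boron that holds H4 and the carbon that receives it two bonds apart. In this one step the B4-H4 bond breaks and the H4-C6 bond forms. C6-O8 drops to a single bond. The five-membered ring is drawn the same on both sides of the arrow, and its bonds take no part in the change. The product, `C1COC([CH2:6][O:8][BH2:4])O1`, is new in its H4-C6 bond: C6 now bears two hydrogens, B4 bears two hydrogens, and O8 links the two atoms by single bonds, with no formal charge left on O8 or B4.

B3LYP-D3(BJ)/def2-SVP, gas phase, for energies, geometries and harmonic frequencies alike; in this class one molecule passes through the saddle point, and both barriers count from the reactant at its lowest located minimum. Zero-point energy is what a molecule's vibrations keep at absolute zero; a barrier takes in its change from starting point to saddle point. In electronic energy 15.2 kcal/mol, with zero-point energy 14.3 kcal/mol: this reaction's correction comes to -0.9 kcal/mol. Over 177 counted reactions of the class: a median of -0.9 kcal/mol, -1.2 kcal/mol to -0.7 kcal/mol for four in five. Among these reactions a correction of -0.9 kcal/mol brought the electronic barrier to the one with zero-point energy, within a margin of 0.3 kcal/mol, in at least four cases in five. Here: 15.2 kcal/mol less 0.9 kcal/mol leaves 14.3 kcal/mol, against 14.3 kcal/mol computed: 0.0 kcal/mol apart, inside the margin.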